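Put a 4-nitrophenyl group in place of a cyclopropyl group on the ring carbon that lets go of oxygen: what does that do to the barrier for opening the ring?

Here is the cyclopropyl case as drawn: `FC(F)(F)[C:3]1=[CH:5][C@@H:7](C2CC2)[O:4]1>>FC(F)(F)[C:3](/[CH:5]=[CH:7]/C1CC1)=[O:4]`. Here is the 4-nitrophenyl case: `O=[N+]([O-])c1ccc([C@H:7]2[CH:5]=[C:3](C(F)(F)F)[O:4]2)cc1>>O=[N+]([O-])c1ccc(/[CH:7]=[CH:5]/[C:3](C(F)(F)F)=[O:4])cc1`. Each starting material is a four-membered ring with one oxygen and one carbon-carbon double bond, and each carries a trifluoromethyl group on the ring. Read the labels across the arrow. O4-C7 breaks and the ring opens. O4-C3 rises to a double bond, C3-C5 drops to a single bond, and C5-C7 rises to a double bond. The product in each case is an open-chain trifluoromethyl ketone. The trifluoromethyl group stays on C3 in both reactions, and the whole difference between them is the group on C7. That group stands directly on an atom that loses a bond, right at the point of the break.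

Three things are open. Does the barrier move when the group is changed? Does the breaking bond look different at the top of the climb? Does the step end in a different place?

Barriers next. Barriers are counted from the reactant at its lowest located minimum; unless something else is named they are given in electronic energy, in the gas phase, at ωB97M-V/def2-TZVP//B3LYP-D3(BJ)/def2-SVP. For this pair, from the cyclopropyl member to the 4-nitrophenyl member the barrier in electronic energy above the reactant at its lowest located minimum at ωB97M-V/def2-TZVP//B3LYP-D3(BJ)/def2-SVP in the gas phase goes up by 1.1 kcal/mol, from 20.4 kcal/mol to 21.5 kcal/mol.

Now to each transition state. C7 carries the changed group. The bond to ask about is O4-C7, the one that breaks. In the optimised structures, O4-C7 at the transition state of the cyclopropyl member, 1.99 Å, and that bond at the transition state of the 4-nitrophenyl member, 1.98 Å, are about the same. And where does each structure stand on the way from ring to open chain? The transition state is central in both members.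

Then the end of the step, the ketone with its trans double bond: `O=C(/C=C/C1CC1)C(F)(F)F` from the cyclopropyl member, `O=C(/C=C/c1ccc([N+](=O)[O-])cc1)C(F)(F)F` from the 4-nitrophenyl member. What separates each ring from its ketone in energy? The reaction energy in electronic energy between the reactant and the product, each at its lowest located minimum at ωB97M-V/def2-TZVP//B3LYP-D3(BJ)/def2-SVP in the gas phase for the cyclopropyl member, -26.4 kcal/mol, and that for the 4-nitrophenyl member, -26.7 kcal/mol, are about the same.

One last look goes to the barriers from the calculation that supplied the structures themselves. The barrier in electronic energy above the reactant at its lowest located minimum at B3LYP-D3(BJ)/def2-SVP in the gas phase for the cyclopropyl member, 17.5 kcal/mol, and that for the 4-nitrophenyl member, 17.5 kcal/mol, are about the same.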